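`C[N:9]([O-:2])[C:3](N)=[C+:1][NH2:7]`

Four atoms make up the ring in which the bonds change: O2, N9, C3 and C1. In the reactant `C[N:9]([O-:2])[C:3](N)=[C+:1][NH2:7]` the oxygen O2 carries a formal negative charge and is bonded to N9, which also bears a methyl group. N9 is bonded to C3, C3 carries an amino group and is drawn with a double bond to C1, and C1 carries a formal positive charge and the amino nitrogen N7. In the product `C/[N:9]=[C:3](\N)[C:1](=[O:2])[NH2:7]` O2 is the oxygen of an amide carbonyl on C1, and N9 is an imine nitrogen. Between the two drawings N9-O2 breaks and C1-O2 forms, while N9-C3 rises to a double bond and C1-C3 drops to a single bond. What remains open is how the saddle point looks: how close is O2 to C1 there, and how much of the bond to N9 is kept?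

The saddle point and the energies at B97-D3/def2-mSVP are those of the data set of Grambow, Pattanaik and Green: enthalpies in the gas phase, each side as the set optimised it. The set checked that the motion of the imaginary mode fits the bonds that change and reports no path followed down from the saddle point. Bond orders (Wiberg, IAO basis) and IAO charges are ours, at B3LYP-D3(BJ)/def2-SVP on the set's geometries, as is any energy named at that level. The set lists the step the other way round, so the barrier at the set's level is counted from the set's energies of the saddle point and of the side told here as the reactant.

The optimised reactant has an N9-O2 distance of 1.26 Å in the reactant. The saddle point shows 1.32 Å for N9-O2 and 2.42 Å for C1-O2 at the transition state, to be set beside a C1-O2 distance of 1.24 Å in the product. The bond orders address the same question, with N9-O2 with a bond order of 1.14 at the transition state and C1-O2 with a bond order of 0.18. As shares of the change between the two sides, N9-O2 has made 16% of its change in bond order, and C1-O2 has made 7% of its change in bond order. The flanking bonds appear as N9-C3 with a bond order of 1.43 and C1-N7 with a bond order of 1.61.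

Does the oxygen hold its negative charge in the four-membered ring? The population analysis assigns a charge of -0.43 e on O2 in the reactant and a charge of -0.55 e on O2 at the transition state. For the carbon it approaches, the corresponding values are a charge of -0.19 e on C1 in the reactant and a charge of -0.11 e on C1 at the transition state.

Which side does the saddle point look like? By the computed bond orders, this is an early transition state.

How high is the climb? The calculation gives a barrier above the reactant that comes to 3.1 kcal/mol. The comparison of the two sides yields a reaction energy that comes to -102.2 kcal/mol. For the back reaction this leaves a 105.3 kcal/mol reverse barrier above the product.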